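We start with what sits on the reacting atoms, and the step on the board is `C[C:3]#[N+:2][CH2-:6].C[C:1](C)=[CH:9]C1OCCO1>>C[C:3]1=[N:2][CH2:6][C:1](C)(C)[C@@H:9]1C1OCCO1`. Partner A is `[CH2-:6][N+:2]#[C:3]C`, which bears N2, C3 and C6, and partner B is `C[C:1](C)=[CH:9]C1OCCO1`, which bears C1 and C9. In partner A, C3 carries a methyl group and is joined to N2, which bears the formal positive charge, and C6 is a methylene end with the formal negative charge. In partner B, C1 carries two methyl groups, while C9 carries one hydrogen and a dioxolane ring. Two bonds have to form, C3-C9 and C6-C1, while C9-C1 drops to a single bond and N2-C3 drops from a triple to a double bond. The new ring runs through C3, N2, C6, C1 and C9, and each methyl group stays where it is drawn.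

As drawn, from left to right, this step is a 1,3-dipolar cycloaddition of a nitrile ylide to an alkene.

What should the transition state look like, going by the structures alone? The forecaster judged the electronic match between the partners to be moderate. It reasoned that the two methyl groups on C1 would push C6 away. It reasoned that C9, with its single hydrogen, would be the easier carbon to reach. The forecaster expected C3-C9 to be further along than C6-C1 at the transition state. It guessed a distance for each of the two contacts, with C6-C1 the longer one. The forecaster thought that lost freedom of motion and the methyl groups on C1 should raise the free-energy barrier from the complex. It guessed a figure for that barrier too.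

Now we turn to the saddle point itself. The optimised structure has C3-C9 at 2.40 Å and C6-C1 at 2.55 Å at the transition state. The forecast of 2.25 Å for C3-C9 turned out 0.15 Å too short, which counts as a hit. For the contact at the carbon with the two methyl groups, the forecast of 2.50 Å for C6-C1 turned out 0.05 Å too short, which counts as a hit.

To ask how far each bond has come, we need a convention: the charges are IAO charges and the bond orders are of Wiberg's kind, in the IAO basis, at B3LYP-D3(BJ)/def2-SVP. The two new contacts show a C3-C9 bond order of 0.21 at the transition state and a C6-C1 bond order of 0.22. Within the partners we read a C9-C1 bond order of 1.62 and a C6-N2 bond order of 1.42. The two forming bonds have made 22% of their change in bond order on average. The transition state is early, and the path has a single stage. Along the path C6-C1 and C3-C9 change together. The blind forecast that C3-C9 would be further along than C6-C1 at the transition state does not hold: at the transition state, C6-C1 and C3-C9 are about equally far along.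

Which partner gives electrons at this point? Partner A has given up 0.12 e of charge at the transition state, and partner B has taken up 0.12 e of charge at the transition state.

The finished ring has C3-C9 measuring 1.53 Å at the product end of the path and C6-C1 measuring 1.56 Å.

That leaves the energies, and we agree on how to read them: unless the sentence names something else, read every energy as free energy (low modes after Grimme, 1 M) at ωB97M-V/def2-TZVP on geometries from B3LYP-D3(BJ)/def2-SVP in the gas phase and every barrier as measured from the complex of the two partners. How high is the climb to the saddle point? The calculation gives a barrier of 15.0 kcal/mol at ωB97M-V/def2-TZVP//B3LYP-D3(BJ)/def2-SVP in the gas phase, in free energy (low modes after Grimme, 1 M), above the complex of the two partners. The blind forecast of 15.0 kcal/mol for the barrier in free energy (low modes after Grimme, 1 M) above the complex of the two partners at ωB97M-V/def2-TZVP//B3LYP-D3(BJ)/def2-SVP in the gas phase turned out exactly right, which counts as a hit. And where does the step end? We arrive at a -64.1 kcal/mol reaction energy at ωB97M-V/def2-TZVP//B3LYP-D3(BJ)/def2-SVP in the gas phase, in free energy (low modes after Grimme, 1 M), between the minima at the two ends of the path.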